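Reading this as someone who would have to run it, I start with the drawing. The step as drawn is `COC(=O)C[C:3]#[N+:8][S-:7].C[C:6](CC#N)=[CH2:5]>>COC(=O)C[C:3]1=[N:8][S:7][CH2:5][C@:6]1(C)CC#N`. In the left-hand molecule, C3 carries a methylene group, and that methylene carries the methyl ester. C3 is triple-bonded to N8, which bears a formal plus charge, and S7 at the end of the chain bears a formal minus charge. In the other molecule, C6 holds a methyl group and a methylene that ends in the cyano group, while C5 is a plain methylene end of the alkene. The ester group and the cyano group are drawn unchanged on both sides.

As drawn, from left to right, this step is a 1,3-dipolar cycloaddition of a nitrile sulfide to an alkene.

Two bonds form: C3-C6 and S7-C5. As drawn, C3 goes to C6, the carbon with the two substituents, and S7 goes to the methylene end, C5. C6 ends up with four carbon neighbours. C6-C5 drops to a single bond, and C3-N8, drawn triple on the left, is drawn double on the right. N8 stays attached to S7 on both sides. The product holds a five-membered ring.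

The drawing leaves two things open for anyone planning this step: where the top of the climb lies and how high it is. Now to the calculation. Unless something else is named, an energy here is an electronic energy at B3LYP-D3(BJ)/def2-SVP in the gas phase, and a barrier is counted from the complex of the two partners. The bond orders are of Wiberg's kind, in the IAO basis.

Where does the transition state lie? The transition state comes at 38% of the stretch of the path in which the bonds change.

How far along is it in bond order? The two forming bonds have made 29% of their change in bond order at the transition state, on average: by that measure (under 40% early, over 60% late) it is early; where it lies on the way, in per cent of the stretch, is another measure.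

The atoms to watch are C3 and C6 on one side, S7 and C5 on the other: at 38% of the stretch of the path in which the bonds change the electronic energy at B3LYP-D3(BJ)/def2-SVP in the gas phase is 16.0 kcal/mol above the complex of the two partners, with C3-C6 at 2.31 Å (bond order 0.27), S7-C5 at 2.65 Å (0.30).

How high is the climb for the two partners? The calculation gives a barrier in electronic energy above the complex of the two partners at B3LYP-D3(BJ)/def2-SVP in the gas phase that comes to 16.0 kcal/mol. Beside it stands a barrier in electronic energy above the complex of the two partners at ωB97M-V/def2-TZVP//B3LYP-D3(BJ)/def2-SVP in the gas phase that comes to 19.2 kcal/mol.

The path has a single stage.

Then come the same four atoms, C3, C6, S7 and C5: at 99% of the stretch of the path in which the bonds change the electronic energy at B3LYP-D3(BJ)/def2-SVP in the gas phase is 21.7 kcal/mol below the complex of the two partners, with C3-C6 at 1.60 Å (bond order 0.92), S7-C5 at 2.11 Å (0.90).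

The point at 99% of that stretch is not the path's end: its energy stands 12.5 kcal/mol above the minimum at the product end of the path. The step has a -34.2 kcal/mol reaction energy in electronic energy between the minima at the two ends of the path at B3LYP-D3(BJ)/def2-SVP in the gas phase. This step's reaction energy is better taken from ωB97M-V/def2-TZVP, which on the same geometries gives -43.9 kcal/mol.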